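Two bonds have to change in `COc1ccccc1S[C:2]([O:4][CH2:1][CH:9]=[CH2:5])=[S:7]>>COc1ccccc1S[C:2](=[O:4])[S:7][CH2:5][CH:9]=[CH2:1]`: S7-C5 forms, and O4-C1 breaks. The step drawn here, read from left to right, is a concerted [3,3] rearrangement of an O-allylic thiono compound to the S-allylic thiolo compound.

In the reactant, C2 has three neighbours, all of them heteroatoms: S7 bound by a double bond, O4 by a single bond, and a second sulfur by a single bond. That second sulfur links C2 to a benzene ring, and the ring carbon next to the point of attachment bears a methoxy group. O4 carries the allyl chain: C1 is the methylene group bonded to O4, C9 is the methine carbon, and C5 is the terminal methylene group, joined to C9 by a double bond. S7 and C5, the two atoms that have to meet, stand at the ends of an open chain of six atoms, S7, C2, O4, C1, C9 and C5.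

At the saddle point the reacting atoms form a ring of six atoms, lying roughly as in the boat form of cyclohexane. In the same step S7-C2 drops to a single bond, C2-O4 rises to a double bond, C9-C5 drops to a single bond, and C1-C9 rises to a double bond. What is new in the product is a carbonyl group at C2 and an allyl chain on S7, attached through C5, with C1 as its terminal methylene group.

Counted from the reactant at its lowest located minimum: electronic energies, gas phase, geometries from B3LYP-D3(BJ)/def2-SVP throughout. This step's barrier is 25.7 kcal/mol at B3LYP-D3(BJ)/def2-SVP and 23.8 kcal/mol at B3LYP-D3(BJ)/def2-TZVP: it moves by -1.9 kcal/mol. For that change the class's median is -1.4 kcal/mol over 201 steps computed alike; eight of ten lie between -2.1 kcal/mol and -0.8 kcal/mol; this step lies inside that span. For a next step of this class computed alike, add the class's median to its barrier at B3LYP-D3(BJ)/def2-SVP and allow 0.7 kcal/mol either way for the barrier at B3LYP-D3(BJ)/def2-TZVP: of the steps counted, eight of ten or more bear that out. Taken as it is, this step's barrier at B3LYP-D3(BJ)/def2-SVP misses the one at B3LYP-D3(BJ)/def2-TZVP by 1.9 kcal/mol; the sum with the median, 24.3 kcal/mol, is 0.5 kcal/mol off, within the allowance. This step is one of the 201 steps counted.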